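The step is drawn as `FC(F)(F)[C:8]1=[CH:4][C@H:3]([SiH3:6])[CH:5]=[CH:9]1>>FC(F)(F)[C:8]1=[CH:9][C@@H:5]([SiH3:6])[CH:3]=[CH:4]1`. The ring of the reactant holds five carbon atoms. Going round it from C3, which carries the silyl group and a hydrogen, one meets C4, C8, C9 and C5. The trifluoromethyl group sits on C8, so it stands on neither the carbon that silicon leaves nor the carbon that silicon reaches. C3 and C5 are direct neighbours, and C4 and C9 are the two ring atoms flanking C8.

As drawn, from left to right, this step is a [1,5]-sigmatropic shift of a silyl group around a cyclopentadiene ring.

The bond Si6-C3 breaks and the new bond Si6-C5 forms. C3-C4 and C9-C8 rise to double bonds, while C5-C9 and C8-C4 drop to single bonds. On the reactant side C4 lies between the silyl-bearing carbon and C8, and on the product side C9 takes that position.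

The forecaster reasoned that the two structures were mirror images through C8 and should have identical energy. It concluded that the step should be thermoneutral. For the climb, the forecaster pictured silicon bridged over two ring carbons at the saddle point. The forecaster reasoned that the barrier should be close to that of the parent silyl shift, perhaps a touch above it, since the trifluoromethyl group stands away from the migration terminus.

The level is ωB97M-V/def2-TZVP//B3LYP-D3(BJ)/def2-SVP in the gas phase and the energies are given in electronic energy, unless something else is named; a barrier is counted from the reactant at its lowest located minimum.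

The climb to the saddle point comes to a barrier of 12.4 kcal/mol in electronic energy above the reactant at its lowest located minimum at ωB97M-V/def2-TZVP//B3LYP-D3(BJ)/def2-SVP in the gas phase. The blind forecast of 14.0 kcal/mol for the barrier in electronic energy above the reactant at its lowest located minimum at ωB97M-V/def2-TZVP//B3LYP-D3(BJ)/def2-SVP in the gas phase lies 1.6 kcal/mol over the calculated value and counts as a hit.

The same saddle point and the same minima can be carried over to other methods. The barrier in electronic energy above the reactant at its lowest located minimum in the gas phase, always with the saddle point and the minima on both sides as optimised at B3LYP-D3(BJ)/def2-SVP, comes to 13.8 kcal/mol at B3LYP-D3(BJ)/def2-SVP, 11.6 kcal/mol at M06-2X/6-31G(d), 11.0 kcal/mol at PBE0-D3(BJ)/def2-TZVP, 13.4 kcal/mol at ωB97X-D/def2-TZVP and 12.4 kcal/mol at ωB97M-V/def2-TZVP. Each value can then be set against the method that supplied the geometries. For the first comparison, going from B3LYP-D3(BJ)/def2-SVP to M06-2X/6-31G(d)//B3LYP-D3(BJ)/def2-SVP, in electronic energy in the gas phase, lowers the barrier, counted from the reactant at its lowest located minimum, by 2.2 kcal/mol. Next in the series, going from B3LYP-D3(BJ)/def2-SVP to PBE0-D3(BJ)/def2-TZVP//B3LYP-D3(BJ)/def2-SVP, in electronic energy in the gas phase, lowers the barrier, counted from the reactant at its lowest located minimum, by 2.8 kcal/mol. Last, going from B3LYP-D3(BJ)/def2-SVP to ωB97X-D/def2-TZVP//B3LYP-D3(BJ)/def2-SVP, in electronic energy in the gas phase, moves the barrier, counted from the reactant at its lowest located minimum, by 0.4 kcal/mol, which counts as about the same.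

The step ends with a reaction energy of 0.0 kcal/mol in electronic energy between the minima at the two ends of the path at ωB97M-V/def2-TZVP//B3LYP-D3(BJ)/def2-SVP in the gas phase. The optimising method yields a reaction energy of 0.0 kcal/mol in electronic energy between the minima at the two ends of the path at B3LYP-D3(BJ)/def2-SVP in the gas phase. The two sides show a reaction energy of 0.0 kcal/mol in electronic energy between the separate, relaxed molecules of the two sides at ωB97M-V/def2-TZVP//B3LYP-D3(BJ)/def2-SVP in the gas phase. The blind forecast of 0.0 kcal/mol for the reaction energy in electronic energy between the separate, relaxed molecules of the two sides at ωB97M-V/def2-TZVP//B3LYP-D3(BJ)/def2-SVP in the gas phase is exactly the calculated value and counts as a hit.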